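Read from the drawing, `C[C:4](=[CH2:7])[CH-:3][N+:8](C)=[CH2:9]>>C[C:4]1=[CH:3][N:8](C)[CH2:9][CH2:7]1` carries one methyl group on C4 and one on N8, and each end of the reacting chain is a methylene: C7 at one end, C9 at the other. C3, between C4 and N8, bears one hydrogen and the formal negative charge, and N8 bears the formal positive charge. The starting molecule is an open chain of five atoms, C7, C4, C3, N8 and C9, with a double bond from C4 to C7 and another from N8 to C9. The two methylene ends join, and the new bond C9-C7 forms. In the same step C4-C7 drops to a single bond, N8-C9 drops to a single bond, and C3-C4 rises to a double bond. The product is a neutral molecule with a ring of five atoms, one of them nitrogen. N8 now has three single bonds to carbon and no charge, and C3 has lost its charge as well.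

Of this reaction's class 49 reactions are computed by us and summarised on a card (the numbers of one class's reactions, counted together); each is, as drawn, a 1,5-electrocyclisation of a C-vinyl azomethine ylide; these reactions all start from an N-methyl azomethine ylide with a CH2 end and a 1-substituted vinyl group on its other carbon, or an azomethine ylide with a CH2 end and a prop-1-en-2-yl group on its other carbon and a carbon group on nitrogen. All energies here are electronic, at ωB97M-V/def2-TZVP//B3LYP-D3(BJ)/def2-SVP in the gas phase, and a barrier is measured from the minimum at the reactant end of the path. On the card the middle eight tenths of the barriers run from 7.5 kcal/mol to 10.5 kcal/mol, around a median of 8.8 kcal/mol. On its own members, one left out at a time, the card's estimate errs by 1.0 kcal/mol on the mean and stays within two kcal/mol for 88% of them. Made without this reaction, the estimate is 8.8 kcal/mol. Calculated, this reaction's barrier is 10.4 kcal/mol. This barrier lies at the upper edge of the span in which eight of ten of the card's barriers lie, within 0.1 kcal/mol of that end. At 1.6 kcal/mol too low, the estimate's miss is larger than the card's mean error of 1.0 kcal/mol. At the saddle point, eight of ten of the card's reactions show C9-C7 at 2.43 Å to 2.54 Å; estimate 2.50 Å, calculation 2.47 Å.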